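What happens to the bonds in the step `C[C:7]1(C)[S:6][CH:1]=[CH:3][CH:8]=[C:5]1c1cccc(F)c1>>C[C:7](C)=[C:5](c1cccc(F)c1)/[CH:8]=[CH:3]\[CH:1]=[S:6]`, how large is its barrier, and where does that barrier stand among the steps of its class?

The bond to be broken is S6-C7. The bonds to be made are pi bonds: S6-C1 rises to a double bond, C7-C5 rises to a double bond and C8-C3 rises to a double bond. In exchange, C5-C8 drops to a single bond and C3-C1 drops to a single bond.

The step drawn here, read from left to right, is a six-electron ring opening of a 2H-thiopyran, in which the bond from sulfur to the saturated ring carbon breaks, to an open-chain thiocarbonyl compound with a cis middle double bond.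

The reactant has a six-membered ring made up of S6, C1, C3, C8, C5 and C7. C7 is the saturated ring carbon: it bears two methyl groups and is bonded to S6 and C5. C5 bears a meta-fluorophenyl group and carries one of the two ring double bonds, the one to C8. The other ring double bond joins C1 and C3, and C1 is bonded to S6. C1, C3 and C8 each bear one hydrogen. In the open-chain product, S6 is bonded to C1 alone, and C1 keeps its hydrogen as the thiocarbonyl carbon. C7 is now an alkene carbon at the other end of the chain, bearing its two methyl groups and doubly bonded to C5, which bears the meta-fluorophenyl group.

On geometries from B3LYP-D3(BJ)/def2-SVP throughout: electronic energies in the gas phase, with barriers from the reactant at its lowest located minimum. The barrier of this step: 22.3 kcal/mol at B3LYP/def2-SVP; 22.7 kcal/mol at B3LYP-D3(BJ)/def2-SVP; the move, +0.4 kcal/mol. Computed alike, 290 steps of its class show a median move of +0.1 kcal/mol; eight of ten moves range from -0.1 kcal/mol to +0.5 kcal/mol: this step lies inside that span. In the median the class hardly moves, by +0.1 kcal/mol: what matters is the allowance; for a next step computed alike, put the B3LYP-D3(BJ)/def2-SVP barrier at the B3LYP/def2-SVP barrier plus the class's median, allowance 0.4 kcal/mol: for eight of ten or more of the counted steps the allowance was enough. This step's own barriers, 22.3 kcal/mol at B3LYP/def2-SVP and 22.7 kcal/mol at B3LYP-D3(BJ)/def2-SVP, differ by 0.4 kcal/mol; counting the median in, the sum is 22.4 kcal/mol, the distance 0.3 kcal/mol: within the allowance. This step is one of the 290 steps counted. On the same geometries the more reliable ωB97M-V/def2-TZVP gives this step a barrier of 30.8 kcal/mol.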